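What may be claimed before any energy is on the table? Only what is drawn. Here is the methyl member: `C[C:8]1=[CH:3][CH:1]=[CH:4]C1.FC(F)C[CH:2]=[O:7]>>C[C@:8]12C[C@H:4]([CH:1]=[CH:3]1)[O:7][C@H:2]2CC(F)F`. On the left stand the diene `C[C:8]1=[CH:3][CH:1]=[CH:4]C1` and the aldehyde `[O:7]=[CH:2]CC(F)F`. The diene is a ring of five carbons, closed by a methylene group. The methyl group sits on C8, which is itself a reacting atom. Next to C8 stand C3 and that ring methylene, and the methylene leads on to C4, the other reacting atom of the ring. In the aldehyde, C2 carries O7 and a methylene group that ends in a carbon with two fluorines.

Two bonds form, C8-C2 and C4-O7, and the reacting atoms make up a ring of six atoms at the transition state. C2-O7 drops to a single bond. C8-C3 and C1-C4 each drop to a single bond, while C3-C1 rises to a double bond.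

What differs between the members? One group, standing directly on C8, the atom that takes up C2. The four dienes are `C[C:8]1=[CH:3][CH:1]=[CH:4]C1`, `CO[C:8]1=[CH:3][CH:1]=[CH:4]C1`, `Cl[C:8]1=[CH:3][CH:1]=[CH:4]C1` and `CC[C:8]1=[CH:3][CH:1]=[CH:4]C1`. The methyl and ethyl members bind C8 through a carbon, the methoxy member through an oxygen, the chloro member through a chlorine. The aldehyde is the same throughout.

Two questions are open. Does the atom bound to C8 make a difference to the barrier? And what else changes from member to member? Before any height can be stated, the terms must be fixed: here the level is ωB97M-V/def2-TZVP//B3LYP-D3(BJ)/def2-SVP in the gas phase, energies are told in electronic energy and a barrier is measured from the separated molecules, save where something else is named. Each member's transition state is the exo one; the endo paths are not compared here.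

How high, then, is the climb in each member? In rising order of the barrier in electronic energy above the separated molecules at ωB97M-V/def2-TZVP//B3LYP-D3(BJ)/def2-SVP in the gas phase: the ethyl member, 20.0 kcal/mol, and the chloro member, 20.1 kcal/mol, and the methyl member, 20.1 kcal/mol, about the same; the methoxy member, 22.8 kcal/mol. How wide is that spread, and does it rest on one method of energy? The series shows a range of 2.8 kcal/mol between the lowest and the highest value of the barrier in electronic energy above the separated molecules at ωB97M-V/def2-TZVP//B3LYP-D3(BJ)/def2-SVP in the gas phase in the series. Beside it stands a range of 2.4 kcal/mol between the lowest and the highest value of the barrier in electronic energy above the separated molecules at B3LYP-D3(BJ)/def2-SVP in the gas phase in the series.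

A barrier tells nothing of where the path ends, and that has to be known too. In rising order of the reaction energy in electronic energy between the separate, relaxed molecules of the two sides at ωB97M-V/def2-TZVP//B3LYP-D3(BJ)/def2-SVP in the gas phase: the chloro member, -14.5 kcal/mol, and the ethyl member, -13.9 kcal/mol, and the methyl member, -13.9 kcal/mol, about the same; the methoxy member, -10.9 kcal/mol.

Next come the transition states themselves, and a claim about them needs its terms as well: by bond order is meant the Wiberg bond order in the IAO basis, by charge the IAO charge, at B3LYP-D3(BJ)/def2-SVP. Where on the path does the saddle point stand? The transition state is central in all four members. What is the length of the carbon-oxygen bond being made? In rising order of the length of C4-O7 at the transition state: the methoxy member, 1.99 Å; the chloro member, 2.04 Å, and the ethyl member, 2.05 Å, and the methyl member, 2.05 Å, about the same. The carbon-carbon bond needs the same check. The calculation finds C8-C2 at 2.02 Å at the transition state of the methyl member and C8-C2 at 2.02 Å at the transition state of the ethyl member. The optimised structures of the other two have C8-C2 at 2.01 Å at the transition state of the methoxy member and C8-C2 at 2.03 Å at the transition state of the chloro member.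

Charge remains, one atom at a time. What does C8, the atom bearing the group, carry? In rising order of the charge on C8 at the transition state: the chloro member, -0.03 e; the ethyl member, 0.01 e, and the methyl member, 0.01 e, about the same; the methoxy member, 0.19 e. And C2, its partner in the new bond? In rising order of the charge on C2 at the transition state: the methoxy member, 0.11 e; the ethyl member, 0.14 e, and the methyl member, 0.14 e, and the chloro member, 0.15 e, about the same.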